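On the page stands `Clc1ccc(-n2nc3c(c(nn[c:1]3[Cl:2])C)c2C)cc1.c1ccc[n-:4]1>>c1(C)nn[c:1](-[n:4]2cccc2)c2nn(c(C)c12)-c1ccc(cc1)Cl.[Cl-:2]`. The forecaster thought first that the ring nitrogens and the fused pyrazole would activate C1 by helping to carry negative charge. It reasoned that an addition adduct would lack deep stabilisation without a nitro-type acceptor. Chloride was expected to be a good leaving group and a much more stable anion than pyrrolide. The forecaster concluded that the displacement should be nearly concerted, with both partial bonds present at one transition state around a strongly pyramidalised C1.

A real barrier was expected. The forecaster reasoned that the pyrrolide would be a soft nucleophile of no special aggression, with its charge spread through its ring. The forecaster argued that the attack would disrupt the aromatic character of the pyridazine ring. It also expected the ion-dipole and stacking contacts between the partners to be lost at the transition state. The forecaster assumed that a strongly downhill step would nevertheless keep the reaction easy.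

The same downhill character should make the transition state somewhat early with respect to chloride loss. The forecaster inferred that C1-Cl2 would be stretched only moderately beyond its normal length. It reasoned that C1-N4 would be clearly longer than in the product, and that a nearly concerted displacement would need substantial bonding to nitrogen before chloride departs.

The drawing shows an attack of an anion at an aromatic carbon that bears a halogen. Behind both energies and geometries stands OrbMol v2, a neural network potential. Gas-phase free energy (1 atm, 298 K, Grimme's treatment of low modes) is meant, measured from the complex of the two partners. The calculation arrives at a barrier of 27.1 kcal/mol. The blind forecast of 13.0 kcal/mol for the barrier lies 14.1 kcal/mol under the calculated value. The start is one located arrangement of the partners, in one conformer, which need not be the lowest.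

Bond orders (Wiberg) and charges are those of GFN2-xTB. The substrate has taken up electron density at the saddle point, and the pyrrolide has given up electron density at the saddle point. At the transition state the optimised structure has C1-N4 measuring 2.06 Å at the transition state. The guess of 1.88 Å for C1-N4 is 0.18 Å shorter than the calculated value. The product has C1-N4 of length 1.41 Å at the product end of the path. The saddle point carries a C1-N4 bond order of 0.33 at the saddle point and a C1-Cl2 bond order of 0.92. For the bond to chlorine, the reactant shows C1-Cl2 at 1.74 Å at the start of the path. The computed saddle point shows C1-Cl2 measuring 1.76 Å in the transition state. The forecast of 1.98 Å for C1-Cl2 is 0.22 Å longer than the calculated value. The potential was trained to match ωB97M-V in def2-TZVPD. A shift fitted to DFT on steps of this kind lowered the energy of the saddle point by three tenths of a kcal/mol.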